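`O=C1CC[N+:8](=[CH2:1])[N-:5]1.C[CH:2]=[CH2:3]>>C[C@@H:2]1[N:5]2C(=O)CC[N:8]2[CH2:1][CH2:3]1`

`O=C1CC[N+:8](=[CH2:1])[N-:5]1.COC(=O)O[CH:2]=[CH2:3]>>COC(=O)O[C@H:2]1[N:5]2C(=O)CC[N:8]2[CH2:1][CH2:3]1`

The pair shown is made of two reactions of a single class: each time, from left to right as drawn, a 1,3-dipolar cycloaddition of an azomethine imine to an alkene.

Same in both: the azomethine imine on the left-hand side. It is a five-membered ring with N5 and N8 bonded to each other and a carbonyl carbon on N5. N8 carries a formal positive charge and an exocyclic double bond to the methylene carbon C1, and N5 carries a formal negative charge. Its partner on the left is an alkene, with C3 as the methylene end and C2 as the carbon that bears the group. The right-hand side of each reaction is a single molecule: two five-membered rings sharing the N5-N8 bond, the new ring running N5, C2, C3, C1, N8. Two bonds form, C1-C3 and N5-C2. C1-N8 drops to a single bond, and C3-C2 drops to a single bond. The formal charges on N5 and N8 are gone. The one changed group: methyl in the methyl member, and in the methoxycarbonyloxy member a methoxycarbonyloxy group bound through oxygen. On both sides it sits directly on C2, an atom whose bonds change, and on the right that carbon is a ring atom bonded to N5.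

Structures are not part of the comparison: reactants and products are those optimised at B3LYP-D3(BJ)/def2-SVP for both levels; neither the kind of energy nor the medium changes: each number is an electronic reaction energy in the gas phase; for both members the reaction energy is taken between the separate, relaxed molecules of the two sides, right-hand side less left-hand side; a difference of 1.0 kcal/mol or less is too close to call; above that, the lower reaction energy is the more negative or less positive one.

The methyl member's reaction energy at B3LYP-D3(BJ)/def2-SVP amounts to -44.6 kcal/mol, the methoxycarbonyloxy member's to -45.5 kcal/mol; the two differ by 0.9 kcal/mol: too close to call.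

At ωB97M-V/def2-TZVP, -46.7 kcal/mol is computed as the reaction energy of the methyl member, -47.8 kcal/mol as that of the methoxycarbonyloxy member: the methoxycarbonyloxy member is lower in reaction energy by 1.1 kcal/mol.

The difference, the methoxycarbonyloxy member's reaction energy less the methyl member's, is what a formal exchange would cost or give: the methoxycarbonyloxy member's reaction forwards together with the methyl member's backwards.

From B3LYP-D3(BJ)/def2-SVP to ωB97M-V/def2-TZVP, -2.1 kcal/mol is the shift of the methyl member's reaction energy and -2.3 kcal/mol that of the methoxycarbonyloxy member's; that takes the difference from -0.9 kcal/mol to -1.1 kcal/mol: a change of 0.2 kcal/mol.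

The count for this class covers 288 pairs built from 303 reactions: signs aside, the median is 2.0 kcal/mol for a reaction energy's shift and 0.5 kcal/mol for a difference's change, and 1.0 kcal/mol bounds the change in eight pairs out of ten; a lower member is named at B3LYP-D3(BJ)/def2-SVP in 200 pairs; at ωB97M-V/def2-TZVP that member stays lower in 180, gives way in none, and the call is too close in 20; the pairs counted for the class include this pair.

On a further pair from this class, estimate the difference at ωB97M-V/def2-TZVP by the one at B3LYP-D3(BJ)/def2-SVP; eight times out of ten the two lie within 1.0 kcal/mol; of the 200 ranked pairs the ranking survives in 180; for a single reaction energy the median shift is 2.0 kcal/mol: at least twice a difference's 0.5 kcal/mol; whether either level is right in itself, these counts do not say.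

This pair's own difference changes by 0.2 kcal/mol between the two settings, within the rule's 1.0 kcal/mol; and a ranking is possible at ωB97M-V/def2-TZVP (the methoxycarbonyloxy member lower) but not at B3LYP-D3(BJ)/def2-SVP.

How often such an estimate holds was counted on some computed cases of the class; for further cases it may hold less often.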